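`C[C:8]1(C)[C:7]([N+](=O)[O-])=[CH:6][CH2:2][S:1]1(=O)=O`

The bonds I start from are C8-S1 and C2-S1 in `C[C:8]1(C)[C:7]([N+](=O)[O-])=[CH:6][CH2:2][S:1]1(=O)=O>>C[C:8](C)=[C:7]([N+](=O)[O-])[CH:6]=[CH2:2].O=[S:1]=O`: both break. As drawn, from left to right, this step is a cheletropic loss of sulfur dioxide from a 3-sulfolene to a diene. I read the structures before anything else. The ring of the reactant has five atoms. S1 is bonded to both C8 and C2, and it carries two oxygens. C8 carries two methyl groups, and C7 carries the nitro group. C7-C6 is drawn double in the ring and drops to a single bond in the diene. C8-C7 rises to a double bond. C6-C2 rises to a double bond. The sulfur leaves with its two oxygens as sulfur dioxide.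

Now the questions. What number do I call the barrier of this saddle point? How far does it move with the kind of energy? How far with the level? How far with the medium?

I fix my convention before I quote anything. The level is ωB97M-V/def2-TZVP//B3LYP-D3(BJ)/def2-SVP in the gas phase, the energies are given in electronic energy and a barrier is counted from the reactant at its lowest located minimum, unless something else is named. That is my base, and the calculation finds a barrier of 36.6 kcal/mol at ωB97M-V/def2-TZVP//B3LYP-D3(BJ)/def2-SVP in the gas phase, in electronic energy, above the reactant at its lowest located minimum.

I walk through the kinds of energy, one at a time. Zero-point energy comes in, and I write a barrier of 34.5 kcal/mol at ωB97M-V/def2-TZVP//B3LYP-D3(BJ)/def2-SVP in the gas phase, in electronic energy with zero-point energy, above the reactant at its lowest located minimum. Enthalpy is my next stop, with a barrier of 34.9 kcal/mol at ωB97M-V/def2-TZVP//B3LYP-D3(BJ)/def2-SVP in the gas phase, in enthalpy, above the reactant at its lowest located minimum. Then I reach a barrier of 33.4 kcal/mol at ωB97M-V/def2-TZVP//B3LYP-D3(BJ)/def2-SVP in the gas phase, in free energy (harmonic, 1 atm), above the reactant at its lowest located minimum. Now the soft vibrations. The treatment after Grimme places each vibration's entropy between that of a harmonic oscillator and that of a free rotor, the softer the vibration the closer to the rotor, while zero-point energy and enthalpy stay harmonic. With it I have a barrier of 33.8 kcal/mol at ωB97M-V/def2-TZVP//B3LYP-D3(BJ)/def2-SVP in the gas phase, in free energy (low modes after Grimme, 1 atm), above the reactant at its lowest located minimum. One choice remains, the standard state. I note a barrier of 33.4 kcal/mol at ωB97M-V/def2-TZVP//B3LYP-D3(BJ)/def2-SVP in the gas phase, in free energy (harmonic, 1 M), above the reactant at its lowest located minimum. Beside it I note a barrier of 33.8 kcal/mol at ωB97M-V/def2-TZVP//B3LYP-D3(BJ)/def2-SVP in the gas phase, in free energy (low modes after Grimme, 1 M), above the reactant at its lowest located minimum.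

Next I hold the geometries still and swap the level. One set of structures, the saddle point and the minima on both sides as optimised at B3LYP-D3(BJ)/def2-SVP, gives a barrier in electronic energy above the reactant at its lowest located minimum in the gas phase of 22.7 kcal/mol at B3LYP-D3(BJ)/def2-SVP, 33.4 kcal/mol at M06-2X/6-31G(d), 31.9 kcal/mol at ωB97X-D/def2-SVP, 36.4 kcal/mol at ωB97X-D/def2-TZVP and 36.6 kcal/mol at ωB97M-V/def2-TZVP. I set each against the geometry's own level, in turn. Going from B3LYP-D3(BJ)/def2-SVP to M06-2X/6-31G(d)//B3LYP-D3(BJ)/def2-SVP, in electronic energy in the gas phase, raises the barrier, counted from the reactant at its lowest located minimum, by 10.7 kcal/mol. Next, going from B3LYP-D3(BJ)/def2-SVP to ωB97X-D/def2-SVP//B3LYP-D3(BJ)/def2-SVP, in electronic energy in the gas phase, raises the barrier, counted from the reactant at its lowest located minimum, by 9.2 kcal/mol. Then, going from B3LYP-D3(BJ)/def2-SVP to ωB97X-D/def2-TZVP//B3LYP-D3(BJ)/def2-SVP, in electronic energy in the gas phase, raises the barrier, counted from the reactant at its lowest located minimum, by 13.7 kcal/mol.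

Last comes the medium, with two continuum models for each of two solvents. At B3LYP-D3(BJ)/def2-SVP, in electronic energy, a conductor-like polarizable continuum model of acetonitrile in place of the gas phase raises the barrier, counted from the reactant at its lowest located minimum, by 1.2 kcal/mol. Beside it, at B3LYP-D3(BJ)/def2-SVP, in electronic energy, the SMD (solvation model based on density) continuum model of acetonitrile in place of the gas phase raises the barrier, counted from the reactant at its lowest located minimum, by 1.1 kcal/mol. Then I change solvent. At B3LYP-D3(BJ)/def2-SVP, in electronic energy, a conductor-like polarizable continuum model of toluene in place of the gas phase moves the barrier, counted from the reactant at its lowest located minimum, by 0.7 kcal/mol: the two values count as about the same. Beside it, at B3LYP-D3(BJ)/def2-SVP, in electronic energy, the SMD (solvation model based on density) continuum model of toluene in place of the gas phase moves the barrier, counted from the reactant at its lowest located minimum, by 0.3 kcal/mol: the two values count as about the same.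

Now I turn to where the step leads. The step has a reaction energy of 11.4 kcal/mol at ωB97M-V/def2-TZVP//B3LYP-D3(BJ)/def2-SVP in the gas phase, in electronic energy, between the minima at the two ends of the path. It also shows a reaction energy of 0.8 kcal/mol at B3LYP-D3(BJ)/def2-SVP in the gas phase, in electronic energy, between the minima at the two ends of the path.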